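As drawn, `c1ccc([N-:7][N+:8]#[CH:6])cc1.NC(=O)[CH:9]=[CH2:1]>>NC(=O)[C@H:9]1[N:7](c2ccccc2)[N:8]=[CH:6][CH2:1]1` has to make two bonds, C6-C1 and N7-C9, and to rewrite the multiple bonds C6-N8 and C1-C9. The step drawn here, read from left to right, is a 1,3-dipolar cycloaddition of a nitrile imine to an alkene. On the left stands the nitrile imine `[CH:6]#[N+:8][N-:7]c1ccccc1`, an open chain of the three heavy atoms C6, N8 and N7. C6 carries one hydrogen and is joined by a triple bond to N8, which bears the formal positive charge. N8 is singly bonded to N7, which bears the formal negative charge and a phenyl group. The partner `[CH2:1]=[CH:9]C(N)=O` is an alkene with an amide group on C9: C1 is its methylene end, C9 carries one hydrogen besides the amide group, and the amide nitrogen carries two hydrogens. On the right stands a single molecule, `NC(=O)[C@@H:9]1[CH2:1][CH:6]=[N:8][N:7]1c1ccccc1`, with a ring of five atoms in the order N7, N8, C6, C1, C9. C1-C9 drops to a single bond, and C6-N8 stands as a double bond in the ring. The formal charges on N7 and N8 are gone as drawn. N7 now has three single bonds, to N8, to C9 and to the phenyl group. C9 holds four different substituents, namely N7, C1, the amide group and hydrogen, and is drawn as a stereocentre of one configuration. All energies are electronic energies in the gas phase; a reaction energy is the difference between the separate, relaxed molecules of the two sides; both levels are run on one set of geometries, from B3LYP-D3(BJ)/def2-SVP. At B3LYP-D3(BJ)/def2-SVP this step's reaction energy is -65.7 kcal/mol; at B3LYP-D3(BJ)/def2-TZVP it is -58.9 kcal/mol: the reaction energy shifts by +6.8 kcal/mol. Within the class, over 323 counted steps, the shift has a median of +6.8 kcal/mol, eight of ten from +5.8 kcal/mol to +9.1 kcal/mol; this step, one of those counted, lies inside that span. With a further step of this class in hand, add 6.8 kcal/mol to its reaction energy at B3LYP-D3(BJ)/def2-SVP to estimate the one at B3LYP-D3(BJ)/def2-TZVP, allowing 2.3 kcal/mol (how far the span above reaches from its median); what the margin covers is the shift's spread among the counted steps, not the error of either level. On this step -65.7 kcal/mol plus 6.8 kcal/mol gives -58.9 kcal/mol, which is the value computed at B3LYP-D3(BJ)/def2-TZVP to the tenth. For steps of this kind the more reliable ωB97M-V/def2-TZVP puts the reaction energy about 12 kcal/mol lower than B3LYP-D3(BJ)/def2-TZVP does, which would make it about -71 kcal/mol for this step.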